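`[cH:2]1[cH:1][n:7][n:9][cH:5][n:11]1.[CH2:4]=[CH2:6]>>[CH:2]1=[N:11][C@@H:5]2[N:9]=[N:7][C@H:1]1[CH2:4][CH2:6]2`

`[cH:2]1[cH:1][n:7][n:9][cH:5][n:11]1.CC(C)(C)[CH:6]=[CH2:4]>>CC(C)(C)[C@H:6]1[C@@H:5]2[N:9]=[N:7][C@@H:1]([CH:2]=[N:11]2)[CH2:4]1`

As drawn, from left to right, either reaction is a Diels-Alder reaction of an azine with an alkene or allene.

The hydrogen member and the tert-butyl member share one azine, a six-membered ring of three carbon atoms and three nitrogen atoms, running C1, C2, N11, C5, N9, N7, with each ring carbon carrying one hydrogen. Its partner in each case is an alkene with the double bond C4-C6, and C4 is a methylene end in both. Two bonds form, C1-C4 and C5-C6, and the two alkene carbons then span the ring between C1 and C5, which stand opposite each other. As drawn, no bond breaks outright. Within the ring, C1-N7, N9-C5, C2-C1 and C5-N11 each drop to a single bond, while N7-N9 and C2-N11 each rise to a double bond. C4-C6 drops to a single bond. The one group that is changed sits on C6, an atom that gains a bond: the hydrogen member has a hydrogen there, the tert-butyl member a tert-butyl group. Each product is a bicycle with bridgeheads C1 and C5, linked by three two-atom bridges: C2 and N11, N7 and N9, C4 and C6.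

Each structure is optimised at B3LYP-D3(BJ)/def2-SVP, and the harmonic frequencies are computed on it at the same level; every barrier below is computed at B3LYP-D3(BJ)/def2-SVP in the gas phase; which barrier is the lower is said only for gaps over 1.0 kcal/mol; either member's barrier starts from the separated molecules; the free energies are for 298.15 K, each molecule taken as an ideal gas at 1 atm; from two separated molecules a barrier in free energy also counts the free motion that is lost when the two move as one at the saddle point, which the electronic energy leaves out.

The hydrogen member comes to a barrier of 14.9 kcal/mol in electronic energy, the tert-butyl member to one of 17.2 kcal/mol; the hydrogen member's is the lower by 2.3 kcal/mol.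

In free energy the barrier is 28.8 kcal/mol for the hydrogen member and 32.7 kcal/mol for the tert-butyl member: the hydrogen member has the lower barrier, by 3.9 kcal/mol.

With the change of the kind of energy the hydrogen member's barrier moves by +13.9 kcal/mol and the tert-butyl member's by +15.5 kcal/mol; taken as the tert-butyl member's barrier less the hydrogen member's, the gap is +2.3 kcal/mol in electronic energy and +3.9 kcal/mol in free energy, a move of 1.6 kcal/mol.

Across 319 counted pairs of 277 reactions in this class, barriers move by 15.9 kcal/mol in the median, gaps by 0.6 kcal/mol, each taken without its sign; in eight of ten pairs the gap moves by 1.1 kcal/mol at most; 193 of the pairs have a gap that is called in electronic energy: in free energy the order is kept in 157 of these, turned round in none and too close to call in 36; the class's count takes in this pair too.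

Where a further pair of the class comes in, take the gap in electronic energy as the estimate of the gap in free energy, usually to within 1.1 kcal/mol; the barriers themselves move at least twice as far: 15.9 kcal/mol in the median against 0.6 kcal/mol; the 1.1 kcal/mol comes from the spread of the gaps' moves and says nothing of the error of the harmonic treatment.

Here the gap moves by 1.6 kcal/mol, which is beyond the allowance of 1.1 kcal/mol; the hydrogen member has the lower barrier in electronic energy and in free energy alike: the order holds.

How often such an estimate holds was counted on some computed cases of the class; for further cases it may hold less often.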